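`C=[C:9]([C:3](N)=O)[C@@H:7](C)[OH:2]`

Three bonds are exchanged in this step: C3-O2 forms, while C3-C9 breaks and C7-O2 breaks. The starting molecule `C=[C:9]([C:3](N)=O)[C@@H:7](C)[OH:2]` carries the amide carbon C3 and the carbinol carbon C7 on the same alkene carbon, C9, and the hydroxyl oxygen O2 sits on C7. The atoms C3, C9, C7 and O2 are thus linked in a chain as drawn, and joining its two ends, O2 and C3, is what the step asks for. Once O2 has left C7 and C3 has left C9, C7-C9 rises to a double bond. C9 already holds a double bond to the terminal methylene carbon, so the hydrocarbon product is the allene `C=C=CC`. The amide carbon leaves with O2 and its hydrogen as `NC(=O)O`. At the saddle point the reacting atoms form a ring of four atoms.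

The saddle point and the minima on both sides of it were optimised at B3LYP-D3(BJ)/def2-SVP in the gas phase. The remaining levels are single points on those structures. How high is the barrier for exchanging three bonds within such a ring? What does the reaction energy come to? By how much does each number differ when another level is applied to the same structures?

A convention is needed for the energies: barriers are counted from the minimum at the reactant end of the path; unless something else is named they are given in electronic energy, in the gas phase, at B3LYP-D3(BJ)/def2-SVP. For the geometry's own level the calculation finds an 81.3 kcal/mol barrier in electronic energy above the minimum at the reactant end of the path at B3LYP-D3(BJ)/def2-SVP in the gas phase. The product side is described by a reaction energy in electronic energy between the minima at the two ends of the path at B3LYP-D3(BJ)/def2-SVP in the gas phase that comes to 17.1 kcal/mol.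

Next in the series of names is the level that differs by the dispersion term alone, for which the single points yield an 81.2 kcal/mol barrier in electronic energy above the minimum at the reactant end of the path at B3LYP/def2-SVP//B3LYP-D3(BJ)/def2-SVP in the gas phase. As for the shift, going from B3LYP-D3(BJ)/def2-SVP to B3LYP/def2-SVP//B3LYP-D3(BJ)/def2-SVP, in electronic energy in the gas phase, moves the barrier, counted from the minimum at the reactant end of the path, by 0.2 kcal/mol, which counts as about the same. The same single points lead to a reaction energy in electronic energy between the minima at the two ends of the path at B3LYP/def2-SVP//B3LYP-D3(BJ)/def2-SVP in the gas phase that comes to 14.7 kcal/mol.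

The remaining level has a different name in both of its parts, and it gives an 86.7 kcal/mol barrier in electronic energy above the minimum at the reactant end of the path at M06-2X/def2-TZVP//B3LYP-D3(BJ)/def2-SVP in the gas phase. It comes with a reaction energy in electronic energy between the minima at the two ends of the path at M06-2X/def2-TZVP//B3LYP-D3(BJ)/def2-SVP in the gas phase that comes to 17.5 kcal/mol. Set against the level of the geometry, going from B3LYP-D3(BJ)/def2-SVP to M06-2X/def2-TZVP//B3LYP-D3(BJ)/def2-SVP, in electronic energy in the gas phase, raises the barrier, counted from the minimum at the reactant end of the path, by 5.4 kcal/mol.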